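As drawn, `CO[C:6]1=[CH:3][C@@H:8](F)[C:2]1=O>>CO[C:6](/[CH:3]=[CH:8]/F)=[C:2]=O` places a methoxy group on C6 and a fluorine atom on C8, and these are the two substituents on the reacting carbon atoms apart from hydrogen and the carbonyl oxygen. As drawn, from left to right, this step is an electrocyclic ring opening of a cyclobutenone to a vinylketene.

The reactant has a ring of four carbon atoms, which run C2, C6, C3, C8 around it. C2 is the carbonyl carbon: it bears the doubly bonded oxygen and is joined to C6 and to C8. C6 and C3 share the carbon-carbon double bond of the ring. C6 carries the methoxy group through its oxygen, and it stands directly next to the carbonyl carbon. C3 bears one hydrogen and no other substituent. C8 is the one saturated carbon of the ring and a stereocentre as drawn. It bears one hydrogen and the fluorine, and its ring neighbours are C2 and C3. The fluorine therefore sits on a carbon next to the carbonyl carbon, and the methoxy group sits on the other carbon next to it.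

The step breaks one bond of the ring and rearranges the rest. C2-C8 breaks. C2-C6 rises to a double bond. C3-C8 rises to a double bond. C6-C3 drops to a single bond. No bond forms between atoms that were apart in the reactant, and the product is an isomer of it.

The product is an open chain of the same four carbon atoms, running C2, C6, C3, C8. C2 stands at one end, with one double bond to its oxygen and another to C6, and this is the ketene end of the molecule. C6 keeps the methoxy group and C3 keeps its hydrogen. C8 stands at the other end as an alkene carbon with its hydrogen and its fluorine, and the stereocentre of the reactant is gone. The product is drawn with C6 and the fluorine on opposite sides of the C3-C8 double bond. The bonds to the methoxy group and to the fluorine stand nowhere among the changes. In the chain, the carbons bearing these two groups are separated by C3 alone.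

Energies are electronic, at B3LYP-D3(BJ)/def2-SVP in the gas phase, counted from the minimum at the reactant end of the path; how far a bond has come means the share made of its change in Wiberg bond order between the path's two ends. This step's barrier is 27.8 kcal/mol and its reaction energy +12.8 kcal/mol. The saddle point in numbers: C2-C8 2.19 Å (bond order 0.36). 64%: so far the breaking bond has come at the saddle point; over 632 steps of the class, computed alike, the median is 59%, and the middle eight tenths run from 56% to 63%: this step lies at the upper edge of that span, within a point of its end. Of these steps the half with a reaction energy of -1.5 kcal/mol or under has its saddle points at a median of 58%, the other half at 60%: in this class the bonds have come less far at the saddle points of the steps with the lower reaction energies; this step is of the half with the higher reaction energies. Its class beside two others computed alike, in the order of their median reaction energies; each gives that median and the median of how far the bonds have come at the saddle points: 120 steps of the kind a 1,3-dipolar cycloaddition of an azomethine imine to an alkene: -37.5 kcal/mol, 31%; 36 steps of the kind a transfer of two hydrogens from an amine borane to an imine: -19.1 kcal/mol, 38%; this step's own class, 632 steps: -1.5 kcal/mol, 59%. A next step of this step's class has 4 points to allow for around the class's median: eight of ten or more of its steps keep within that; less far the lower that next step's reaction energy.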